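How much of the bond making and bond breaking in this step has happened by the time it reaches its transition state: `CO[C:1]#[CH:4].C[S:3][OH:7]>>CO/[CH:1]=[CH:4]/[S@:3](C)=[O:7]`?

As drawn, from left to right, this step is a syn addition of a sulfenic acid to an alkyne over five centres, giving the vinyl sulfoxide.

What do the two molecules bring to the step? Partner A is `[CH:4]#[C:1]OC`, which bears C1 and C4, and partner B is `C[S:3][OH:7]`, which bears S3, O7 and H7. C1 carries the methoxy group, and C4 carries a hydrogen. S3 carries a methyl group and O7, and O7 carries H7.

Which bonds have to change? Comparing the two sides of the drawing, two bonds form and one breaks: C1-H7 and C4-S3 are new, and O7-H7 is lost. C1-C4 is a triple bond on the left and a double bond on the right. O7 stays bonded to S3, and S3-O7 goes from a single to a double bond.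

What does the saddle point look like, with H7 between O7 and C1 and with S3 reaching for C4? The optimised structure has lengths of 1.55 Å for C1-H7 and 2.41 Å for C4-S3 and 1.10 Å for O7-H7 at the transition state. For scale, the ends of the path have O7-H7 at 0.98 Å at the reactant end of the path, C1-H7 at 1.09 Å at the product end of the path and C4-S3 at 1.80 Å.

How far has each bond come? Charges are IAO charges and bond orders are Wiberg bond orders in the IAO basis, at B3LYP-D3(BJ)/def2-SVP. C1-H7 has made 29% of its change in bond order at the transition state, O7-H7 has made 28% of its change in bond order and C4-S3 has made 42% of its change in bond order. C1-H7 and O7-H7 are about equally far along at the transition state, and along the path C1-H7 and O7-H7 change together.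

Where between reactant and product does this point lie? On average the three forming and breaking bonds stand at 33% of their change in bond order at the transition state, and the transition state is early. In the calculation, along the path the bonds change in one stage.

Which partner gives electrons on the way there? Partner B has given up 0.19 e of charge at the transition state, and partner A has taken up 0.19 e of charge at the transition state. On sulfur, the path shows S3 with a charge of 0.33 e at the reactant end of the path and S3 with a charge of 0.61 e at the transition state.

The remaining questions concern energy. For these, the setting, unless another is named: electronic energy, M06-2X/def2-TZVP//B3LYP-D3(BJ)/def2-SVP, the gas phase; a barrier is measured from the complex of the two partners.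

What does it cost to bend each partner into its shape at the saddle point? The electronic distortion energy of partner B at B3LYP-D3(BJ)/def2-SVP in the gas phase, 11.5 kcal/mol, is smaller than that of partner A, 19.6 kcal/mol. Opposite this stands an electronic interaction energy of -22.1 kcal/mol between the two distorted partners at the transition state at B3LYP-D3(BJ)/def2-SVP in the gas phase.

How high is the pass itself? The step has to cross a barrier in electronic energy above the complex of the two partners at M06-2X/def2-TZVP//B3LYP-D3(BJ)/def2-SVP in the gas phase that comes to 21.5 kcal/mol.

And where does the step end? Its balance is a -33.0 kcal/mol reaction energy in electronic energy between the minima at the two ends of the path at M06-2X/def2-TZVP//B3LYP-D3(BJ)/def2-SVP in the gas phase.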